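`C[C:7](=[CH2:6])[C:5](F)=[CH2:4].Fc1c(F)c(F)c(C[CH:8]=[O:9])c(F)c1F`

The four-carbon chain C6, C7, C5, C4 carries both of its substituents on the inner carbons: a methyl group on C7 and a fluorine atom on C5. The outer carbons C6 and C4 are unsubstituted methylene ends. The second molecule is an aldehyde: its carbonyl carbon C8 bears one hydrogen and a methylene group, and that methylene group links C8 to a pentafluorophenyl ring. The carbonyl oxygen is O9. The reaction as drawn is `C[C:7](=[CH2:6])[C:5](F)=[CH2:4].Fc1c(F)c(F)c(C[CH:8]=[O:9])c(F)c1F>>C[C:7]1=[C:5](F)[CH2:4][O:9][C@H:8](Cc2c(F)c(F)c(F)c(F)c2F)[CH2:6]1`. The step drawn here, read from left to right, is a hetero-Diels-Alder reaction of a diene with a heterodienophile.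

Two bonds form, C6-C8 and C4-O9. In the drawn structures, C8-O9, C6-C7 and C5-C4 each drop to a single bond, and C7-C5 rises to a double bond. The product is therefore a six-membered ring containing O9, with the methyl group and the fluorine atom on the two carbons of its double bond. C8 becomes a stereocentre, and the pentafluorophenyl ring stays outside the new ring, attached through its methylene group.

At the saddle point, which is endo, the reacting atoms form a ring of six atoms. This saddle point and the minima on both sides were optimised at B3LYP-D3(BJ)/def2-SVP, and each other level named here is a single point on those structures. How high is the barrier, how much energy does the reaction release, and by how much does the barrier shift from one level to the next?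

What follows is electronic energy at B3LYP-D3(BJ)/def2-SVP in the gas phase, with each barrier counted from the separated molecules, wherever nothing else is named. The calculation gives the step a barrier of 21.0 kcal/mol at B3LYP-D3(BJ)/def2-SVP in the gas phase, in electronic energy, above the separated molecules. Its energetic balance is a reaction energy of -28.1 kcal/mol at B3LYP-D3(BJ)/def2-SVP in the gas phase, in electronic energy, between the separate, relaxed molecules of the two sides.

With B3LYP/6-31G(d), the step has a barrier of 28.1 kcal/mol at B3LYP/6-31G(d)//B3LYP-D3(BJ)/def2-SVP in the gas phase, in electronic energy, above the separated molecules. For the balance of the whole step, the same single points yield a reaction energy of -22.1 kcal/mol at B3LYP/6-31G(d)//B3LYP-D3(BJ)/def2-SVP in the gas phase, in electronic energy, between the separate, relaxed molecules of the two sides. Going from B3LYP-D3(BJ)/def2-SVP to B3LYP/6-31G(d)//B3LYP-D3(BJ)/def2-SVP, in electronic energy in the gas phase, raises the barrier, counted from the separated molecules, by 7.1 kcal/mol.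

What does a different functional give on the same structures? With PBE0-D3(BJ)/def2-SVP, the step has a barrier of 19.1 kcal/mol at PBE0-D3(BJ)/def2-SVP//B3LYP-D3(BJ)/def2-SVP in the gas phase, in electronic energy, above the separated molecules. Its balance comes out as a reaction energy of -36.7 kcal/mol at PBE0-D3(BJ)/def2-SVP//B3LYP-D3(BJ)/def2-SVP in the gas phase, in electronic energy, between the separate, relaxed molecules of the two sides. Going from B3LYP-D3(BJ)/def2-SVP to PBE0-D3(BJ)/def2-SVP//B3LYP-D3(BJ)/def2-SVP, in electronic energy in the gas phase, lowers the barrier, counted from the separated molecules, by 1.9 kcal/mol.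

And a different basis set on the same structures? With PBE0-D3(BJ)/def2-TZVP, the step has a barrier of 21.8 kcal/mol at PBE0-D3(BJ)/def2-TZVP//B3LYP-D3(BJ)/def2-SVP in the gas phase, in electronic energy, above the separated molecules. The step as a whole shows a reaction energy of -31.5 kcal/mol at PBE0-D3(BJ)/def2-TZVP//B3LYP-D3(BJ)/def2-SVP in the gas phase, in electronic energy, between the separate, relaxed molecules of the two sides. Going from B3LYP-D3(BJ)/def2-SVP to PBE0-D3(BJ)/def2-TZVP//B3LYP-D3(BJ)/def2-SVP, in electronic energy in the gas phase, moves the barrier, counted from the separated molecules, by 0.8 kcal/mol: the two values count as about the same.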